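Bonds to make and break, read off `C[C:6](=[CH2:2])[N-:3][N+:9]#[C:4]c1cc(F)cc(F)c1>>C[C:6]1=[N:3][N:9]=[C:4](c2cc(F)cc(F)c2)[CH2:2]1`: no bond breaks outright, and the one new bond is C4-C2, which forms between the two ends of an open chain of five atoms. The starting molecule is that chain. Going along it, there is a terminal methylene, C2, double-bonded to C6; next comes N3, carrying the negative charge; then N9, carrying the positive charge and triple-bonded to C4. Worth noting for later: a methyl group sits on C6, right beside the methylene end, and C4 bears a phenyl ring with fluorine on both meta positions. C2 itself carries only its two hydrogens. In the same step, C6-C2 drops to a single bond, C4-N9 drops to a double bond, and N3-C6 rises to a double bond. What is new in the product is a ring of five atoms with both formal charges gone, and C2 is now a methylene joined to two ring carbons.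

32 reactions that we have computed ourselves make up a card (a summary in numbers, counted over reactions of one class) of this reaction's class: each is, as drawn, a 1,5-electrocyclisation of an N-vinyl nitrile imine; these reactions all start from a nitrile imine with a prop-1-en-2-yl group on the end nitrogen and a carbon group on the nitrile carbon or an N-vinyl nitrile imine with a group on the nitrile carbon and none on the vinyl group. The setting: electronic energy, ωB97M-V/def2-TZVP//B3LYP-D3(BJ)/def2-SVP, the gas phase; a barrier is measured from the minimum at the reactant end of the path. With 13.7 kcal/mol as their median, eight of ten of the card's barriers fall between 13.0 kcal/mol and 14.7 kcal/mol. Estimating each member by the median of all the others gives a mean absolute error of 0.6 kcal/mol, and 97% of the members come out within two kcal/mol. For this reaction the estimate, the median of the other members, is 13.8 kcal/mol. This reaction's own calculation finds a barrier of 13.5 kcal/mol. Against the card's middle eight tenths this barrier lies inside the span. By 0.3 kcal/mol the estimate is too high: a miss smaller than the card's mean error, 0.6 kcal/mol. At the saddle point, in eight of ten of the card's reactions C4-C2 measures between 2.40 Å and 2.42 Å; the card's estimate is 2.41 Å, the calculated length 2.41 Å.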